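`[H]/N=[C:4](/[NH2:7])[C:1](C)(N)O`

C1 of the reactant in `[H]/N=[C:4](/[NH2:7])[C:1](C)(N)O>>C[CH:1](N)O.N=[C:4]=[NH:7]` holds no hydrogen: it bears a methyl group, an amino group, a hydroxyl group and C4, the carbon of an amidine unit. C4 carries an imine nitrogen, itself bearing one hydrogen, and the amino nitrogen N7, which bears two hydrogens, one of them H7. What changes in this step is this: a carbon-hydrogen bond forms, a carbon-carbon bond breaks, a hydrogen-nitrogen bond breaks and a carbon-nitrogen single bond becomes a double bond; the class of this step holds steps that start from one molecule, taken from two public data sets and computed anew, that share one pattern of such changes with it. The sorting looks at the changing bonds and at which of them share an atom, at nothing beyond in the molecule; the members hold up to 9 non-hydrogen atoms. The reactant is one molecule of seven non-hydrogen atoms, and the products are two molecules. N7 and C1 are both neighbours of C4, with no bond between them. H7 is the hydrogen that the carbon C1 receives from N7. The N7-H7 bond breaks and the C1-C4 bond breaks, which separates the carbon bearing the methyl, amino and hydroxyl groups from the amidine carbon. The new C1-H7 bond forms in the same step, and C4-N7 rises to a double bond. At the saddle point the reacting atoms C1, C4, N7 and H7 form a ring of four atoms. In one product C1 bears the former H7 in the place of C4. The other product is a carbodiimide, in which C4 has a double bond to each of its two nitrogens and N7 now bears one hydrogen. In this class one molecule passes through the saddle point; its barriers here are measured from the minimum at the reactant end of the path, at B3LYP-D3(BJ)/def2-SVP, on that level's own geometries and harmonic frequencies, the gas ideal at 1 atm, 298.15 K. To the electronic barrier are added the changes in zero-point energy and thermal enthalpy and the entropy term, which is minus the temperature times the change in entropy. A correction of -8.8 kcal/mol leads from this step's barrier of 98.6 kcal/mol in electronic energy to 89.8 kcal/mol in free energy. By itself the entropy term is -1.9 kcal/mol: on one molecule's way to the saddle point, translation and nearly all rotation stay as they were. Among 163 steps of this class the correction runs from -7.4 kcal/mol to -3.5 kcal/mol in four cases of five, with -5.2 kcal/mol as its median; the step told here lies under that range. To estimate a further step of this class, take 5.2 kcal/mol off its electronic barrier and expect to be within 2.2 kcal/mol, as for at least four in five counted steps. Here: 93.4 kcal/mol with the median correction, 89.8 kcal/mol by the calculation: 3.6 kcal/mol apart, outside the margin.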